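The question is how high the barrier of the step `C/[N:6]=[C:2](\C1CC1)[N-:3][N+:1]#[C:9]c1ccccc1>>C[n:6]1[c:2](C2CC2)[n:3][n:1][c:9]1-c1ccccc1` comes out at each of four levels of theory.

Start with the left-hand side as drawn. C9 carries a phenyl group and is triply bonded to N1, which bears the formal positive charge. N1 is joined to N3, which bears the formal negative charge, and N3 is joined to C2. C2 carries a cyclopropyl ring and is double-bonded to N6, and N6 carries a methyl group. So a chain of five atoms runs from N6 through C2, N3 and N1 to C9, with a nitrogen at one end and a carbon at the other. One new bond is drawn between these ends: C9-N6 forms. The product as drawn has a five-membered ring of three nitrogens and two carbons, and it bears no formal charges. The phenyl, cyclopropyl and methyl groups stay on the atoms that carried them.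

The step drawn here, read from left to right, is a ring closure of an N-imidoyl nitrile imine to a 4H-1,2,4-triazole.

The saddle point and the minima on both sides of it were optimised at B3LYP-D3(BJ)/def2-SVP, and every other level here is a single point on those structures. What happens to the barrier when the functional stays and the basis set is exchanged? What happens when functional and basis set are both exchanged? And what does each level say of the reaction energy? For the energies, unless something else is named, an energy here is an electronic energy at B3LYP-D3(BJ)/def2-SVP in the gas phase and a barrier is counted from the reactant at its lowest located minimum.

Begin with the level that keeps the functional. Going from B3LYP-D3(BJ)/def2-SVP to B3LYP-D3(BJ)/6-31G(d)//B3LYP-D3(BJ)/def2-SVP, in electronic energy in the gas phase, moves the barrier, counted from the reactant at its lowest located minimum, by 0.9 kcal/mol: the two values count as about the same. Next come the two levels that differ from the geometry's own level in both functional and basis set. Going from B3LYP-D3(BJ)/def2-SVP to M06-2X/def2-TZVP//B3LYP-D3(BJ)/def2-SVP, in electronic energy in the gas phase, raises the barrier, counted from the reactant at its lowest located minimum, by 1.6 kcal/mol. For the remaining level, going from B3LYP-D3(BJ)/def2-SVP to ωB97M-V/def2-TZVP//B3LYP-D3(BJ)/def2-SVP, in electronic energy in the gas phase, moves the barrier, counted from the reactant at its lowest located minimum, by 0.6 kcal/mol: the two values count as about the same.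

That leaves the barriers themselves, taken in the same order of levels. The reference for the three shifts is a barrier of 4.3 kcal/mol above the reactant at its lowest located minimum, in electronic energy at B3LYP-D3(BJ)/def2-SVP in the gas phase. Beside it stands a barrier of 3.4 kcal/mol above the reactant at its lowest located minimum, in electronic energy at B3LYP-D3(BJ)/6-31G(d)//B3LYP-D3(BJ)/def2-SVP in the gas phase. The step also carries a barrier of 5.9 kcal/mol above the reactant at its lowest located minimum, in electronic energy at M06-2X/def2-TZVP//B3LYP-D3(BJ)/def2-SVP in the gas phase. The last of the set is a barrier of 3.7 kcal/mol above the reactant at its lowest located minimum, in electronic energy at ωB97M-V/def2-TZVP//B3LYP-D3(BJ)/def2-SVP in the gas phase.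

The product side remains, with the open chain now closed to the ring drawn above. The reference here is a reaction energy that comes to -54.5 kcal/mol between the reactant and the product, each at its lowest located minimum, in electronic energy at B3LYP-D3(BJ)/def2-SVP in the gas phase. The same step then has a reaction energy that comes to -56.6 kcal/mol between the reactant and the product, each at its lowest located minimum, in electronic energy at B3LYP-D3(BJ)/6-31G(d)//B3LYP-D3(BJ)/def2-SVP in the gas phase. Next in the order stands a reaction energy that comes to -58.7 kcal/mol between the reactant and the product, each at its lowest located minimum, in electronic energy at M06-2X/def2-TZVP//B3LYP-D3(BJ)/def2-SVP in the gas phase. The last entry is a reaction energy that comes to -62.8 kcal/mol between the reactant and the product, each at its lowest located minimum, in electronic energy at ωB97M-V/def2-TZVP//B3LYP-D3(BJ)/def2-SVP in the gas phase.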